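`C[N+:5](=[CH2:6])[N-:2]C(=O)c1ccccc1.C[C:7]#[CH:9]>>C[N:5]1[CH2:6][C:7](C)=[CH:9][N:2]1C(=O)c1ccccc1`

`C[N+:5](=[CH2:6])[N-:2]C(=O)c1ccccc1.FC(F)(F)[C:7]#[CH:9]>>C[N:5]1[CH2:6][C:7](C(F)(F)F)=[CH:9][N:2]1C(=O)c1ccccc1`

The two reactions drawn here belong to one class: read from left to right, each is a 1,3-dipolar cycloaddition of an azomethine imine to an alkyne.

The one change between the two drawings is the group on C7 of the alkyne: the methyl member carries a methyl group there, the trifluoromethyl member a trifluoromethyl group. The azomethine imine is the same molecule in both. Its three-atom chain runs from the methylene carbon C6 through N5, which bears a methyl group and the formal positive charge, to N2, which bears a benzoyl group and the formal negative charge. C6 and N5 are drawn with a double bond between them. The alkyne is terminal in both members: C7 is its substituted carbon, and C9 is the end carbon with its hydrogen.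

In both reactions two new bonds form, C6-C7 and N2-C9. No bond breaks outright. C6-N5 drops to a single bond, and the triple bond C7-C9 becomes a double bond. The changed group sits directly on C7, an atom that gains a bond, the new one to C6. Its neighbour across the alkyne, C9, carries hydrogen in both members.

Each product is a neutral five-membered ring of two neighbouring nitrogens and three carbons. The ring runs N2, N5, C6, C7, C9 and back to N2, with its double bond between C7 and C9. The benzoyl group stays on N2 and the methyl group on N5, and C7 keeps the methyl group in the methyl member and the trifluoromethyl group in the trifluoromethyl member.

For either member a barrier is the height above the separated molecules; gaps of 1.0 kcal/mol or less are left uncalled; both kinds of energy are computed on one set of geometries, optimised at B3LYP-D3(BJ)/def2-SVP, with the harmonic frequencies from there; the level and the medium stay the same throughout: B3LYP-D3(BJ)/def2-SVP, in the gas phase; a free energy here means 298.15 K and an ideal gas at 1 atm for every molecule; the free energy, unlike the electronic energy, counts that two separate molecules give up free motion to reach one saddle point.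

The methyl member's barrier stands at 10.0 kcal/mol and the trifluoromethyl member's at 2.0 kcal/mol in electronic energy, a gap of 8.0 kcal/mol with the trifluoromethyl member as the lower.

In free energy the barrier is 22.6 kcal/mol for the methyl member and 14.6 kcal/mol for the trifluoromethyl member; the gap is 8.0 kcal/mol, and the lower barrier is the trifluoromethyl member's.

The methyl member's barrier moves by +12.6 kcal/mol from electronic energy to free energy, the trifluoromethyl member's by +12.6 kcal/mol: taken as the trifluoromethyl member's barrier less the methyl member's, the gap is -8.0 kcal/mol before the change and after, the same to the tenth.

For the 99 pairs counted in this class, which 121 reactions make up, the sizes of the moves have these medians: 13.4 kcal/mol for a barrier, 0.6 kcal/mol for a gap; for eight of ten gaps the move is 1.1 kcal/mol or less; of the 71 pairs whose gap is called in electronic energy, the order in free energy is the same in 62, the reverse in none and too close to call in 9; the count takes in this pair too.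

For a further pair of this class, the gap in electronic energy carries over to free energy as it is, within 1.1 kcal/mol in eight cases of ten; a barrier by itself moves by 13.4 kcal/mol in the median, at least twice as far as a gap (0.6 kcal/mol); these numbers leave aside how near the harmonic treatment comes to the truth.

This pair's own move of the gap, 0.0 kcal/mol, lies within the 1.1 kcal/mol that covers eight cases of ten; the order of the two holds, with the trifluoromethyl member the lower in electronic energy as in free energy.

How often such an estimate holds was counted on some computed cases of the class; for further cases it may hold less often.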